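`C[CH:4]1NC(N)[C:5]1=O.[OH2:7]`

Four bonds change in this step: C4-H7 forms, C5-O7 forms, O7-H7 breaks and C4-C5 breaks. The starting materials are the cyclic ketone `C[CH:4]1NC(N)[C:5]1=O` and a water molecule, `[OH2:7]`. As drawn, the ketone is a four-membered ring of three carbon atoms and one nitrogen atom. C5 is the carbonyl carbon, and its ring neighbour C4 bears a methyl group and is bonded to the ring nitrogen. Water delivers its oxygen O7 to C5 and its hydrogen H7 to C4. The ring is thereby opened, and the product `C[CH2:4]NC(N)[C:5](=O)[OH:7]` is an open chain in which C5 has become the carbon of a carboxylic acid group and C4 a methylene carbon of an ethyl group on nitrogen.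

At the saddle point the reacting atoms C4, C5, O7 and H7 form a ring of four atoms. The saddle point and the minima on both sides were optimised at B3LYP-D3(BJ)/def2-SVP; every other level discussed below is a single point on those geometries. Two questions are open. How high is the barrier for this water addition across C4-C5? By how much does the number differ among the levels applied to it?

On convention, what follows is electronic energy at B3LYP-D3(BJ)/def2-SVP in the gas phase wherever nothing else is named, with each barrier counted from the separated molecules. For the geometry's own level the result is a 40.5 kcal/mol barrier in electronic energy above the separated molecules at B3LYP-D3(BJ)/def2-SVP in the gas phase. What does the dispersion term contribute to this value? Leaving that term out yields a 44.6 kcal/mol barrier in electronic energy above the separated molecules at B3LYP/def2-SVP//B3LYP-D3(BJ)/def2-SVP in the gas phase, and at B3LYP-D3(BJ)/def2-SVP, in electronic energy, the D3(BJ) dispersion term lowers the barrier, counted from the separated molecules, by 4.0 kcal/mol.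

The two remaining levels use another basis set. The single points of the next level yield a 51.8 kcal/mol barrier in electronic energy above the separated molecules at M06-2X/def2-TZVP//B3LYP-D3(BJ)/def2-SVP in the gas phase. Against the starting value, going from B3LYP-D3(BJ)/def2-SVP to M06-2X/def2-TZVP//B3LYP-D3(BJ)/def2-SVP, in electronic energy in the gas phase, raises the barrier, counted from the separated molecules, by 11.3 kcal/mol. The remaining level returns a 51.7 kcal/mol barrier in electronic energy above the separated molecules at ωB97M-V/def2-TZVP//B3LYP-D3(BJ)/def2-SVP in the gas phase. Here, going from B3LYP-D3(BJ)/def2-SVP to ωB97M-V/def2-TZVP//B3LYP-D3(BJ)/def2-SVP, in electronic energy in the gas phase, raises the barrier, counted from the separated molecules, by 11.2 kcal/mol.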